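`CS(=O)(=O)/[CH:2]=[CH:5]/[CH:4]=[CH2:7].CC(=O)OC[CH:9]=[O:6]`

What sits on the reacting atoms? The diene carries a methanesulfonyl group on its end carbon C2, and its other end, C7, is a plain methylene end. The aldehyde carbon C9 bears an acetoxymethyl group, and O6 is the carbonyl oxygen. Drawn out, the step is `CS(=O)(=O)/[CH:2]=[CH:5]/[CH:4]=[CH2:7].CC(=O)OC[CH:9]=[O:6]>>CC(=O)OC[C@H:9]1[C@H:2](S(C)(=O)=O)[CH:5]=[CH:4][CH2:7][O:6]1`.

The step drawn here, read from left to right, is a hetero-Diels-Alder reaction of a diene with a heterodienophile.

Two bonds form, C2-C9 and C7-O6, and a six-membered ring closes with O6 inside it. C5-C4 rises to a double bond, while C2-C5, C4-C7 and C9-O6 each drop to a single bond.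

How high is the climb to that ring? From the structures one would expect the methanesulfonyl group to pull density out of the diene. The forecaster reasoned that the carbonyl oxygen and the acetoxy substituent would leave the aldehyde electron-poor as well. With both partners poor in electrons, the polarization should be weak and the barrier should stand above that of an unsubstituted diene with a simple aldehyde. And what of the energy released? The forecaster reasoned that the strong carbonyl pi bond would make the step less exothermic than an all-carbon cycloaddition. The step was expected to run downhill all the same.

Now for what the calculation can answer. Energies are given in electronic energy at ωB97M-V/def2-TZVP//B3LYP-D3(BJ)/def2-SVP in the gas phase and a barrier is counted from the separated molecules, unless something else is named. This step's numbers are for its exo transition state, which lies above the endo one. For this saddle point the calculation finds a barrier that comes to 21.7 kcal/mol above the separated molecules, in electronic energy at ωB97M-V/def2-TZVP//B3LYP-D3(BJ)/def2-SVP in the gas phase. The blind forecast of 27.0 kcal/mol for the barrier in electronic energy above the separated molecules at ωB97M-V/def2-TZVP//B3LYP-D3(BJ)/def2-SVP in the gas phase was 5.3 kcal/mol too high.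

Is a bare electronic figure all one needs to know? What do the vibrations add? Next comes a barrier that comes to 24.5 kcal/mol above the separated molecules, in electronic energy with zero-point energy at ωB97M-V/def2-TZVP//B3LYP-D3(BJ)/def2-SVP in the gas phase. Then there is a barrier that comes to 23.3 kcal/mol above the separated molecules, in enthalpy at ωB97M-V/def2-TZVP//B3LYP-D3(BJ)/def2-SVP in the gas phase.

The quantity that enters the rate of a step is the work needed to reach the saddle point at a given temperature and pressure, with the motions of the molecules counted in.

Here one finds a barrier that comes to 38.8 kcal/mol above the separated molecules, in free energy (harmonic, 1 atm) at ωB97M-V/def2-TZVP//B3LYP-D3(BJ)/def2-SVP in the gas phase. How much hangs on the low modes? Their other treatment brings a barrier that comes to 39.5 kcal/mol above the separated molecules, in free energy (low modes after Grimme, 1 atm) at ωB97M-V/def2-TZVP//B3LYP-D3(BJ)/def2-SVP in the gas phase. And the standard state? The change of state leaves a barrier that comes to 37.0 kcal/mol above the separated molecules, in free energy (harmonic, 1 M) at ωB97M-V/def2-TZVP//B3LYP-D3(BJ)/def2-SVP in the gas phase. With both changes made, the figure is a barrier that comes to 37.6 kcal/mol above the separated molecules, in free energy (low modes after Grimme, 1 M) at ωB97M-V/def2-TZVP//B3LYP-D3(BJ)/def2-SVP in the gas phase.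

Does the electronic figure depend on the functional? With the saddle point and the minima on both sides kept as optimised at B3LYP-D3(BJ)/def2-SVP, the barrier in electronic energy above the separated molecules in the gas phase comes to 11.9 kcal/mol at B3LYP-D3(BJ)/def2-SVP, 18.8 kcal/mol at M06-2X/6-311+G(d,p), 21.2 kcal/mol at ωB97X-D/6-311+G(d,p) and 21.7 kcal/mol at ωB97M-V/def2-TZVP. Taken one at a time, set against B3LYP-D3(BJ)/def2-SVP, M06-2X/6-311+G(d,p)//B3LYP-D3(BJ)/def2-SVP raises the barrier, counted from the separated molecules, by 6.9 kcal/mol; both barriers are in electronic energy in the gas phase. Likewise, set against B3LYP-D3(BJ)/def2-SVP, ωB97X-D/6-311+G(d,p)//B3LYP-D3(BJ)/def2-SVP raises the barrier, counted from the separated molecules, by 9.3 kcal/mol; both barriers are in electronic energy in the gas phase.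

What of a surrounding medium? At B3LYP-D3(BJ)/def2-SVP, in electronic energy, a conductor-like polarizable continuum model of toluene in place of the gas phase raises the barrier, counted from the separated molecules, by 3.0 kcal/mol. In the second model of that medium, at B3LYP-D3(BJ)/def2-SVP, in electronic energy, the SMD (solvation model based on density) continuum model of toluene in place of the gas phase raises the barrier, counted from the separated molecules, by 2.9 kcal/mol. The other medium comes next: at B3LYP-D3(BJ)/def2-SVP, in electronic energy, a conductor-like polarizable continuum model of acetonitrile in place of the gas phase raises the barrier, counted from the separated molecules, by 5.6 kcal/mol. Its second model adds that at B3LYP-D3(BJ)/def2-SVP, in electronic energy, the SMD (solvation model based on density) continuum model of acetonitrile in place of the gas phase raises the barrier, counted from the separated molecules, by 5.2 kcal/mol.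

Where does the step lead? The path closes with a reaction energy of -11.1 kcal/mol between the minima at the two ends of the path, in electronic energy at B3LYP-D3(BJ)/def2-SVP in the gas phase. It also carries a reaction energy of -12.9 kcal/mol between the minima at the two ends of the path, in electronic energy at ωB97M-V/def2-TZVP//B3LYP-D3(BJ)/def2-SVP in the gas phase. The separated molecules show a reaction energy of -31.2 kcal/mol between the separate, relaxed molecules of the two sides, in electronic energy at ωB97M-V/def2-TZVP//B3LYP-D3(BJ)/def2-SVP in the gas phase. The blind forecast of -17.0 kcal/mol for the reaction energy in electronic energy between the separate, relaxed molecules of the two sides at ωB97M-V/def2-TZVP//B3LYP-D3(BJ)/def2-SVP in the gas phase was 14.2 kcal/mol too high.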